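`Br/[CH:6]=[CH:5]/[CH:8]=[CH2:9].CC(=O)/[CH:4]=[CH:7]/C(F)(F)F`

Six atoms make up the ring in which the bonds change, C6, C5, C8 and C9 from one molecule and C4 and C7 from the other: `Br/[CH:6]=[CH:5]/[CH:8]=[CH2:9].CC(=O)/[CH:4]=[CH:7]/C(F)(F)F>>CC(=O)[C@H:4]1[CH2:9][CH:8]=[CH:5][C@@H:6](Br)[C@@H:7]1C(F)(F)F`. One molecule is an open-chain diene, with bromine on C6 at one end of its four-carbon chain and a plain methylene at the other end, C9. The other molecule is an alkene whose double bond runs between C4 and C7, with an acetyl group on C4, a trifluoromethyl group on C7 and one hydrogen on each of these two carbons. The transition state on this path is endo, with the acetyl group as the reference group. The methylene end joins the acetyl-bearing carbon as C9-C4 forms, and the bromine-bearing carbon joins the trifluoromethyl-bearing carbon as C6-C7 forms. C9-C8, C5-C6 and C4-C7 each drop to a single bond, and C8-C5 rises to a double bond. The product has one new six-membered ring, all of carbon, in which C6 holds the bromine, C7 the trifluoromethyl group, C4 the acetyl group and C9 its two hydrogens.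

The numbers of 38 reactions of our own computing, each, as drawn, a Diels-Alder reaction, stand together on a card (a summary in numbers, counted over reactions of one class) of this reaction's class; all of them pair a 1-substituted open-chain diene with an (E)-1,2-disubstituted alkene; where a reaction has more than one path, the card counts the one that puts the dienophile's carbonyl, cyano or nitro group on its double bond endo (under the diene, towards its two inner carbons) and places the carbon that bears it 1,3 to the diene's substituted carbon on the new ring; each holds 12 to 16 non-hydrogen atoms in all. A barrier counts from the separated molecules; all energies are electronic, at ωB97M-V/def2-TZVP//B3LYP-D3(BJ)/def2-SVP in the gas phase. Half of the card's barriers lie under 18.3 kcal/mol, half over it; the middle eight tenths reach from 15.3 kcal/mol to 22.7 kcal/mol. The card checks itself: one member is left out and estimated by the median of the rest, and so each in turn; the mean miss is 2.2 kcal/mol, and for 53% of the members the estimate comes within two kcal/mol. Left out in its turn, this reaction is given 18.4 kcal/mol. Calculated, this reaction's barrier is 16.0 kcal/mol. Of the card's barriers eight in ten fill a range, and this one lies inside it. The estimate came out 2.4 kcal/mol too high, a miss about as large as the card's mean error of 2.2 kcal/mol. The card tells the two forming bonds by their length: in each of its reactions the shorter one and the longer one; at the saddle point, the shorter forming bond (C6-C7 here) spans 2.13 Å to 2.23 Å over the card's middle eight tenths, is estimated at 2.20 Å and calculated at 2.24 Å; the longer forming bond (C9-C4 here) spans 2.23 Å to 2.36 Å over the card's middle eight tenths, is estimated at 2.30 Å and calculated at 2.28 Å.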